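The bonds to be made and broken carry their atom labels in `N=[C:3]=[NH:1].C[C:2](=[O:8])[OH:7]>>C[C:2]([O:8][C:3](=N)[NH2:1])=[O:7]`. As drawn, from left to right, this step is an addition of a carboxylic acid to a carbodiimide over a ring of six, giving the O-acylisourea. One reactant is `N=[C:3]=[NH:1]`, the parent carbodiimide, in which C3 stands between N1 and the other nitrogen, each nitrogen bearing one hydrogen. The other is `C[C:2](=[O:8])[OH:7]`, acetic acid, whose carbon C2 bears a methyl group, the carbonyl oxygen O8 and the hydroxyl oxygen O7 with H7. O8 bonds to C3, and C3-O8 forms. H7 passes from O7 to N1: O7-H7 breaks and N1-H7 forms. C2-O7 rises to a double bond, while O8-C2 and N1-C3 each drop to a single bond. In `C[C:2](=[O:7])[O:8][C:3](=N)[NH2:1]`, O8 bridges C2 and C3, N1 bears two hydrogens, and O7 is the carbonyl oxygen. Each barrier stands above the separated molecules; the structures are the gas-phase ones throughout, and a solvent model is laid on them in single-point calculations; the barriers told here are electronic energies, all at B3LYP-D3(BJ)/def2-SVP. In the gas phase this step's barrier is 4.3 kcal/mol; in a conductor-like polarizable continuum model of toluene it is 7.2 kcal/mol: a change of +2.9 kcal/mol. Across the 31 steps counted in this class, eight of ten shifts lie from +1.7 kcal/mol to +2.6 kcal/mol, around a median of +2.3 kcal/mol; this step, itself counted, lies above that span. When a further step of the class is taken up, add 2.3 kcal/mol to its barrier in the gas phase to estimate the one in the conductor-like model of toluene; the margin on that is 0.6 kcal/mol, the farthest that the span runs from its median; the margin takes up the spread of the shift: how near a continuum model comes to a real solvent is another matter. Carried out on this step, the rule gives 4.3 kcal/mol plus 2.3 kcal/mol, that is 6.6 kcal/mol; the barrier computed in the conductor-like model of toluene is 7.2 kcal/mol; the two lie 0.6 kcal/mol apart, inside the margin; without the 2.3 kcal/mol of the rule the gap is 2.9 kcal/mol; the margin goes by the span's longer side, so a step past the end that lies nearer the median may still be inside it. This step's gas-phase barrier is better taken from ωB97M-V/def2-TZVP, which on the same geometries gives 11.0 kcal/mol.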